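`COC(=O)[C:1]#[N+:4][N-:3]C.CO[C:2]#[CH:8]`

Five atoms make up the ring in which the bonds change: C1, N4, N3, C2 and C8. Three of them belong to `COC(=O)[C:1]#[N+:4][N-:3]C`. C1 carries the ester group and is triple-bonded to N4, the nitrogen with the formal positive charge. N3, the nitrogen with the formal negative charge, carries a methyl group and is joined to N4. The other two belong to `CO[C:2]#[CH:8]`, where a triple bond joins C2, which carries the methoxy group, to C8, which carries a hydrogen.

As drawn, from left to right, this step is a 1,3-dipolar cycloaddition of a nitrile imine to an alkyne.

Which atoms meet can be read from `COC(=O)[c:1]1[n:4][n:3](C)[c:2](OC)[cH:8]1`. The five atoms stand there in one ring, with C1 joined to C8, C8 to C2, C2 to N3, N3 to N4 and N4 to C1. Two bonds form, C1-C8 and N3-C2. The chain of three atoms thus meets the alkyne at both of its ends. C1 and N4 stay joined, and so do C8 and C2, but each of these pairs goes from a triple bond as drawn to a bond of the ring. The ester group stands on the ring carbon next to N4, the methoxy group on the ring carbon next to N3, and C8 with its hydrogen lies between the two. The formal charges of the reactant are gone from the drawn product.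

Unless something else is named, an energy here is an electronic energy at B3LYP-D3(BJ)/def2-SVP in the gas phase, and a barrier is counted from the complex of the two partners. Further, by bond order is meant the Wiberg bond order in the IAO basis, by charge the IAO charge.

Where along the path does the transition state lie? In the calculation, the transition state comes at 8% of the stretch of the path in which the bonds change. Judged by how far the bond changes have come, the transition state is early.

Where do the atoms of the ring stand at that place? The pairs to look at are C1 with C8 and N3 with C2: at 8% of the stretch of the path in which the bonds change the electronic energy at B3LYP-D3(BJ)/def2-SVP in the gas phase is 7.3 kcal/mol above the complex of the two partners, with C1-C8 at 2.20 Å (bond order 0.24), N3-C2 at 3.26 Å (0.05).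

How high is the climb to the transition state? The calculation has a barrier of 7.3 kcal/mol in electronic energy above the complex of the two partners at B3LYP-D3(BJ)/def2-SVP in the gas phase. Beside it stands a barrier of 12.5 kcal/mol in electronic energy above the complex of the two partners at ωB97M-V/def2-TZVP//B3LYP-D3(BJ)/def2-SVP in the gas phase.

Do the two new bonds change together, or one after the other? On this question, along the path N3-C2 lags behind C1-C8. Each bond also has its own place on the path: C1-C8 reaches half of its change at 21% of the stretch of the path in which the bonds change, and N3-C2 reaches half of its change at 76% of that stretch.

Does a minimum lie anywhere between the transition state and the product end? The path runs in two stages through a single transition state, with no minimum between them.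

Where do the same two pairs of atoms stand toward the close of the stretch? The optimised path has this for them: at 98% of the stretch of the path in which the bonds change the electronic energy at B3LYP-D3(BJ)/def2-SVP in the gas phase is 83.9 kcal/mol below the complex of the two partners, with C1-C8 at 1.42 Å (bond order 1.25), N3-C2 at 1.54 Å (1.07).

At 98% of that stretch the path is not yet at its end: the energy there lies 30.1 kcal/mol above the minimum at the product end of the path. The calculation gives a reaction energy of -114.0 kcal/mol in electronic energy between the minima at the two ends of the path at B3LYP-D3(BJ)/def2-SVP in the gas phase.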